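`C=C/[CH:1]=[N+:6](/C)[CH2-:2].C[C:9]#[C:4]c1ccoc1`

One position varies in this series: the group on C4 of the alkyne. Five groups are tried there: 3-furyl, difluoromethyl, oxazol-2-yl, 2-furyl and cyanomethyl. The other reactant is the same in all five members, `C=C/[CH:1]=[N+:6](/C)[CH2-:2]`, with a vinyl group on C1, a methyl group on N6, a formal positive charge on N6 and a formal negative charge on C2. The alkyne carries a methyl group on C9, and C4 bears the group that varies, as in `C[C:9]#[C:4]c1ccoc1`.

What do all five have in common? Take the 3-furyl member, drawn as `C=C/[CH:1]=[N+:6](/C)[CH2-:2].C[C:9]#[C:4]c1ccoc1>>C=C[C@@H:1]1[N:6](C)[CH2:2][C:4](c2ccoc2)=[C:9]1C`. Two bonds form, C1-C9 and C2-C4. C1-N6 drops to a single bond, and the triple bond C9-C4 is a double bond in the product. In the product N6 and C2 carry no formal charge, and C1, N6, C2, C4 and C9 stand in one ring of five atoms. In every member the reacting atoms form a ring of five atoms at the transition state.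

What differs, and where does it sit? The varied group is bonded directly to C4, the alkyne carbon that meets C2. Three members put a ring on C4: the 3-furyl member `C[C:9]#[C:4]c1ccoc1`, the 2-furyl member `C[C:9]#[C:4]c1ccco1` and the oxazol-2-yl member `C[C:9]#[C:4]c1ncco1`. In the 2-furyl member the ring carbon on C4 is bonded to the ring oxygen. In the oxazol-2-yl member that carbon stands between the ring oxygen and the ring nitrogen, and in the 3-furyl member it has no bond to the oxygen. The other two members put a saturated carbon on C4: the difluoromethyl member `CC#CC(F)F`, where that carbon bears two fluorine atoms, and the cyanomethyl member `CC#CCC#N`, where it is a methylene end carrying a cyano group.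

How high is the barrier in each member? Unless something else is named, an energy here is an electronic energy at ωB97M-V/def2-TZVP on geometries from B3LYP-D3(BJ)/def2-SVP in the gas phase and a barrier is counted from the complex of the two partners. The lowest barrier in electronic energy above the complex of the two partners at ωB97M-V/def2-TZVP//B3LYP-D3(BJ)/def2-SVP in the gas phase in the series is 5.7 kcal/mol, for the difluoromethyl member. The 3-furyl member comes with a barrier for the 3-furyl member of 9.2 kcal/mol in electronic energy above the complex of the two partners at ωB97M-V/def2-TZVP//B3LYP-D3(BJ)/def2-SVP in the gas phase. Of the two remaining ring members, the barrier in electronic energy above the complex of the two partners at ωB97M-V/def2-TZVP//B3LYP-D3(BJ)/def2-SVP in the gas phase for the oxazol-2-yl member, 7.5 kcal/mol, and that for the 2-furyl member, 7.4 kcal/mol, are about the same. The cyanomethyl member has a barrier for the cyanomethyl member of 8.2 kcal/mol in electronic energy above the complex of the two partners at ωB97M-V/def2-TZVP//B3LYP-D3(BJ)/def2-SVP in the gas phase. The five members stand within a range of 3.5 kcal/mol between the lowest and the highest value of the barrier in electronic energy above the complex of the two partners at ωB97M-V/def2-TZVP//B3LYP-D3(BJ)/def2-SVP in the gas phase in the series.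

Where on the path does the transition state lie, and how far have the new bonds come there? Bond orders are Wiberg bond orders in the IAO basis, at B3LYP-D3(BJ)/def2-SVP. The transition state is early in all five members. Among the members with a ring on C4, on average the two forming bonds stand at 22% of their change in bond order at the transition state of the 3-furyl member; on average the two forming bonds stand at 19% of their change in bond order at the transition state of the 2-furyl member; on average the two forming bonds stand at 18% of their change in bond order at the transition state of the oxazol-2-yl member. Of the two with a saturated carbon, on average the two forming bonds stand at 20% of their change in bond order at the transition state of the difluoromethyl member, and on average the two forming bonds stand at 22% of their change in bond order at the transition state of the cyanomethyl member. How evenly do the two new bonds change at that point? In rising order of the synchronicity at the transition state: the cyanomethyl member, 0.76, and the difluoromethyl member, 0.79, about the same; the 2-furyl member, 0.85, and the 3-furyl member, 0.85, and the oxazol-2-yl member, 0.85, about the same.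

What do the distances look like at the saddle point? The computed structures of the ring members have C1-C9 at 2.55 Å and C2-C4 at 2.34 Å at the transition state of the 3-furyl member, C1-C9 at 2.63 Å and C2-C4 at 2.41 Å at the transition state of the oxazol-2-yl member and C1-C9 at 2.60 Å and C2-C4 at 2.39 Å at the transition state of the 2-furyl member. The members with a saturated carbon on C4 have C1-C9 at 2.65 Å and C2-C4 at 2.32 Å at the transition state of the difluoromethyl member and C1-C9 at 2.66 Å and C2-C4 at 2.29 Å at the transition state of the cyanomethyl member.

Does the C1-C9 distance go along with the barrier?

Among the five members, in every pair that differs in both, the lower barrier in electronic energy above the complex of the two partners at ωB97M-V/def2-TZVP//B3LYP-D3(BJ)/def2-SVP in the gas phase goes with the longer C1-C9 distance at the transition state; in two further pairs the barrier differs though that distance does not.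

And the C2-C4 distance?

Among the five members, in two of the four pairs that differ in both, the lower barrier in electronic energy above the complex of the two partners at ωB97M-V/def2-TZVP//B3LYP-D3(BJ)/def2-SVP in the gas phase goes with the shorter C2-C4 distance at the transition state, in the other two with the longer: the two do not go one way together; in two further pairs the barrier differs though that distance does not.

The last quantity is the reaction energy. With the 3-furyl ring, the path ends at a reaction energy for the 3-furyl member of -74.9 kcal/mol in electronic energy between the minima at the two ends of the path at ωB97M-V/def2-TZVP//B3LYP-D3(BJ)/def2-SVP in the gas phase. The 2-furyl ring gives a reaction energy for the 2-furyl member of -75.8 kcal/mol in electronic energy between the minima at the two ends of the path at ωB97M-V/def2-TZVP//B3LYP-D3(BJ)/def2-SVP in the gas phase. For the oxazol-2-yl ring the calculation arrives at a reaction energy for the oxazol-2-yl member of -77.9 kcal/mol in electronic energy between the minima at the two ends of the path at ωB97M-V/def2-TZVP//B3LYP-D3(BJ)/def2-SVP in the gas phase. The difluoromethyl group comes with a reaction energy for the difluoromethyl member of -76.6 kcal/mol in electronic energy between the minima at the two ends of the path at ωB97M-V/def2-TZVP//B3LYP-D3(BJ)/def2-SVP in the gas phase. The cyanomethyl group has a reaction energy for the cyanomethyl member of -75.5 kcal/mol in electronic energy between the minima at the two ends of the path at ωB97M-V/def2-TZVP//B3LYP-D3(BJ)/def2-SVP in the gas phase.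

Does the reaction energy go along with the barrier here?

Among the five members, in three of the four pairs that differ in both, the lower barrier in electronic energy above the complex of the two partners at ωB97M-V/def2-TZVP//B3LYP-D3(BJ)/def2-SVP in the gas phase goes with the lower reaction energy between the minima at the two ends of the path, in the other one with the higher; in two further pairs the barrier differs though the reaction energy does not.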